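The pair for these notes: the cyanomethyl member, `C[Si:3](C)(C)[C:8](CC#N)=[O:5]>>C[Si:3](C)(C)[O:5][C:8]CC#N`, and the 3-cyanophenyl member, `C[Si:3](C)(C)[C:8](c1cccc(C#N)c1)=[O:5]>>C[Si:3](C)(C)[O:5][C:8]c1cccc(C#N)c1`.

One class holds both reactions shown: taken from left to right as drawn, either one is a 1,2-shift of silicon from carbon to oxygen in an acylsilane.

Same in both reactions: the three labelled atoms Si3, C8 and O5, and the changes among them, so I write those down once. Left-hand side of each: an acylsilane, with Si3 bonded straight to C8 and a double bond from C8 to O5. Right-hand side of each: O5 bridges Si3 and C8, and C8 is drawn with two bonds, one to O5 and one to the varied group. Si3-O5 is the new bond here. Si3-C8 breaks. C8-O5 drops to a single bond.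

The one group changed is the one on C8. In the cyanomethyl member it is a methylene carbon bearing a cyano group; in the 3-cyanophenyl member it is a phenyl ring with a cyano group meta to the ring carbon bonded to C8. Either way it sits on C8, an atom whose bonds change. On the left-hand side it shares C8 with Si3 and O5; on the right-hand side it shares C8 with O5 alone, and C8 and O5 stand between it and Si3. One carbon lies between C8 and the cyano group in the cyanomethyl member; three ring carbons lie there in the 3-cyanophenyl member.

Either member's reaction energy is a difference between the reactant and the product, each at its lowest located minimum: right-hand side less left-hand side; which member has the lower, that is the more negative, reaction energy is said only for differences above 1.0 kcal/mol; reactants and products keep the structures optimised at B3LYP-D3(BJ)/def2-SVP, at whichever level their energy is computed; gas phase and electronic energy are common to the four reaction energies.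

The reaction energies at B3LYP-D3(BJ)/def2-SVP are 30.9 kcal/mol (the cyanomethyl member) and 28.0 kcal/mol (the 3-cyanophenyl member): a difference of 2.9 kcal/mol, and the 3-cyanophenyl member lies lower.

For the reaction energy at B3LYP-D3(BJ)/def2-TZVP the calculation returns 27.9 kcal/mol for the cyanomethyl member and 24.7 kcal/mol for the 3-cyanophenyl member; the 3-cyanophenyl member's reaction energy is the lower of the two, by 3.2 kcal/mol.

The 3-cyanophenyl member's reaction energy less the cyanomethyl member's equals the energy of an exchange on paper, in which the 3-cyanophenyl member's reaction runs forwards and the cyanomethyl member's backwards.

From B3LYP-D3(BJ)/def2-SVP to B3LYP-D3(BJ)/def2-TZVP, -3.0 kcal/mol is the shift of the cyanomethyl member's reaction energy and -3.3 kcal/mol that of the 3-cyanophenyl member's; that takes the difference from -2.9 kcal/mol to -3.2 kcal/mol: a change of 0.3 kcal/mol.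

For 98 pairs from 80 reactions of the class, a reaction energy shifts by 3.8 kcal/mol in the median, a difference by 0.1 kcal/mol (sizes only); eight in ten differences change by 0.5 kcal/mol at most; of 47 pairs with a lower member at B3LYP-D3(BJ)/def2-SVP, that member is still the lower at B3LYP-D3(BJ)/def2-TZVP in 43, the other one in none, and the call is too close in 4; this pair is part of that count.

If the pair is a new one of this class, the difference at B3LYP-D3(BJ)/def2-SVP serves as the estimate at B3LYP-D3(BJ)/def2-TZVP, to within 0.5 kcal/mol eight times out of ten; the lower member stays the lower in 43 of 47 pairs that can be ranked; the 0.1 kcal/mol of a difference compares with 3.8 kcal/mol for a reaction energy on its own: at least double; the counts compare one setting with the other and give no verdict on either level.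

Held against that rule, this pair's difference changes by 0.3 kcal/mol, within the rule's 0.5 kcal/mol; and the 3-cyanophenyl member keeps the lower reaction energy from B3LYP-D3(BJ)/def2-SVP to B3LYP-D3(BJ)/def2-TZVP.

How often such an estimate holds was counted on some computed cases of the class; for further cases it may hold less often.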